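`C[CH:5]=[N+:3]=[N-:7].C[C:2]1=[CH:1]C1`

Two bonds have to be made in this step: C5-C2 forms between the carbon end of `C[CH:5]=[N+:3]=[N-:7]` and the methyl-bearing ring carbon of `C[C:2]1=[CH:1]C1`, and N7-C1 forms between the terminal nitrogen and the other alkene carbon. No bond is broken outright. Within the alkene partner, C2-C1 drops to a single bond, and within the diazo partner C5-N3 drops to a single bond, while the three-membered carbon ring stays intact throughout. Written with labels, the step is `C[CH:5]=[N+:3]=[N-:7].C[C:2]1=[CH:1]C1>>C[C@@H:5]1[N:3]=[N:7][C@H:1]2C[C@@:2]12C`. The product `C[C@@H:5]1[N:3]=[N:7][C@H:1]2C[C@@:2]12C` carries a new five-membered ring, containing both nitrogens, that shares the C2-C1 edge with the three-membered ring. At the saddle point the reacting atoms C5, N3, N7, C1 and C2 form a ring of five atoms.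

The saddle point and the minima on both sides were optimised at B3LYP-D3(BJ)/def2-SVP in the gas phase; each further level enters as a single point on those geometries. The case is of interest as an illustration of a narrow matter. How high is the barrier at the level of the geometries, and what does it become when the energy is evaluated at each of the other four levels? What is shown below concerns these levels and this one saddle point, and nothing beyond them.

A convention is needed before any energy is quoted: what follows is electronic energy at B3LYP-D3(BJ)/def2-SVP in the gas phase wherever nothing else is named, with each barrier counted from the separated molecules.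

The shifts come before the barriers themselves, starting with the two other levels that keep the basis set of the geometries. In the calculation, set against B3LYP-D3(BJ)/def2-SVP, B3LYP/def2-SVP//B3LYP-D3(BJ)/def2-SVP raises the barrier, counted from the separated molecules, by 7.2 kcal/mol, both in electronic energy in the gas phase. For the next of these levels, set against B3LYP-D3(BJ)/def2-SVP, PBE0-D3(BJ)/def2-SVP//B3LYP-D3(BJ)/def2-SVP moves the barrier, counted from the separated molecules, by 0.4 kcal/mol, which counts as about the same, both in electronic energy in the gas phase.

The remaining two levels use the other basis set. Here, set against B3LYP-D3(BJ)/def2-SVP, M06-2X/def2-TZVP//B3LYP-D3(BJ)/def2-SVP raises the barrier, counted from the separated molecules, by 4.2 kcal/mol, both in electronic energy in the gas phase. Finally, set against B3LYP-D3(BJ)/def2-SVP, ωB97X-D/def2-TZVP//B3LYP-D3(BJ)/def2-SVP raises the barrier, counted from the separated molecules, by 5.0 kcal/mol, both in electronic energy in the gas phase.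

With the shifts stated, the barriers can be set out in the same sequence. The reference value is a 7.3 kcal/mol barrier in electronic energy above the separated molecules at B3LYP-D3(BJ)/def2-SVP in the gas phase. The single points then yield a 14.4 kcal/mol barrier in electronic energy above the separated molecules at B3LYP/def2-SVP//B3LYP-D3(BJ)/def2-SVP in the gas phase. Next stands a 6.8 kcal/mol barrier in electronic energy above the separated molecules at PBE0-D3(BJ)/def2-SVP//B3LYP-D3(BJ)/def2-SVP in the gas phase. On the same geometries, the computed value is an 11.4 kcal/mol barrier in electronic energy above the separated molecules at M06-2X/def2-TZVP//B3LYP-D3(BJ)/def2-SVP in the gas phase. The series of barriers closes with a 12.3 kcal/mol barrier in electronic energy above the separated molecules at ωB97X-D/def2-TZVP//B3LYP-D3(BJ)/def2-SVP in the gas phase.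

How is the energy of the whole step described by the same five levels? The optimisation level itself gives a reaction energy in electronic energy between the separate, relaxed molecules of the two sides at B3LYP-D3(BJ)/def2-SVP in the gas phase that comes to -58.1 kcal/mol. The single points supply a reaction energy in electronic energy between the separate, relaxed molecules of the two sides at B3LYP/def2-SVP//B3LYP-D3(BJ)/def2-SVP in the gas phase that comes to -51.1 kcal/mol. There is then a reaction energy in electronic energy between the separate, relaxed molecules of the two sides at PBE0-D3(BJ)/def2-SVP//B3LYP-D3(BJ)/def2-SVP in the gas phase that comes to -66.5 kcal/mol. The fourth entry is a reaction energy in electronic energy between the separate, relaxed molecules of the two sides at M06-2X/def2-TZVP//B3LYP-D3(BJ)/def2-SVP in the gas phase that comes to -60.0 kcal/mol. The fifth is a reaction energy in electronic energy between the separate, relaxed molecules of the two sides at ωB97X-D/def2-TZVP//B3LYP-D3(BJ)/def2-SVP in the gas phase that comes to -61.9 kcal/mol.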